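`CS(=O)(=O)[C:9]([CH:7]=[CH2:8])=[CH2:1].O=C[CH:2]=[CH2:4]>>CS(=O)(=O)[C:9]1=[CH:7][CH2:8][C@H:2](C=O)[CH2:4][CH2:1]1`

`CC[C:9]([CH:7]=[CH2:8])=[CH2:1].O=C[CH:2]=[CH2:4]>>CC[C:9]1=[CH:7][CH2:8][C@@H:2](C=O)[CH2:4][CH2:1]1`

Taken from left to right as drawn, the one reaction is a Diels-Alder reaction and so is the other.

Both reactions have the same molecule on the left-hand side: propenal, with its formyl group on C2 of the double bond C2-C4. Beside it stands a diene whose four-carbon chain runs C1, C9, C7, C8, with double bonds C9-C1 and C8-C7. The right-hand side of each reaction holds a single molecule, a six-membered carbon ring with the ring atoms C1, C9, C7, C8, C2 and C4. This ring has two new bonds, C8-C2 and C1-C4, which are absent on the left-hand side. C2-C4, C8-C7 and C9-C1 each drop to a single bond, and C7-C9 rises to a double bond. The one group that is changed stands on C9. In the methylsulfonyl member it is a methylsulfonyl group, joined to C9 through sulfur; in the ethyl member it is an ethyl group, joined to C9 through its methylene carbon. On the left-hand side, C9 is an inner carbon of the diene, and the group sits on this atom, whose bonds to C1 and C7 change. On the right-hand side, the group sits on the ring atom C9, which is double-bonded to C7 and next to C1, an end of the new bond C1-C4.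

One definition serves both members: right-hand side less left-hand side, taken between the separate, relaxed molecules of the two sides; two reaction energies within 1.0 kcal/mol of each other are too close to call; otherwise the more negative one is named as the lower; at neither level is a structure relaxed again: reactants and products stand as optimised at B3LYP-D3(BJ)/def2-SVP; neither the kind of energy nor the medium changes: each number is an electronic reaction energy in the gas phase. The methylsulfonyl member's reaction energy at B3LYP-D3(BJ)/def2-SVP amounts to -48.7 kcal/mol, the ethyl member's to -45.5 kcal/mol: a difference of 3.2 kcal/mol, and the methylsulfonyl member lies lower. The reaction energies at B3LYP-D3(BJ)/def2-TZVP are -41.0 kcal/mol (the methylsulfonyl member) and -37.6 kcal/mol (the ethyl member): a difference of 3.4 kcal/mol, and the methylsulfonyl member lies lower. Run the ethyl member's reaction forwards and the methylsulfonyl member's backwards, on paper: the energy of that exchange is the ethyl member's reaction energy less the methylsulfonyl member's. The shifts from B3LYP-D3(BJ)/def2-SVP to B3LYP-D3(BJ)/def2-TZVP are +7.7 kcal/mol (the methylsulfonyl member) and +7.9 kcal/mol (the ethyl member); with its sign, the difference is +3.2 kcal/mol before and +3.4 kcal/mol after the change, 0.2 kcal/mol apart. Within the class (3,580 counted pairs from 3,825 reactions), signs aside, the median is 7.7 kcal/mol for a reaction energy's shift and 0.4 kcal/mol for a difference's change, and 0.9 kcal/mol bounds the change in eight pairs out of ten; for the 2,304 pairs that can be ranked at B3LYP-D3(BJ)/def2-SVP, the ranking at B3LYP-D3(BJ)/def2-TZVP is the same in 2,049, reversed in 27 and too close to call in 228; that count includes this pair. If the pair is a new one of this class, estimate the difference at B3LYP-D3(BJ)/def2-TZVP by the one at B3LYP-D3(BJ)/def2-SVP; eight times out of ten the two lie within 0.9 kcal/mol; the ranking is kept in 2,049 of 2,304 ranked pairs; for a single reaction energy the median shift is 7.7 kcal/mol, two times the difference's 0.4 kcal/mol or more; agreement between the two settings is counted; the accuracy of either level is a separate matter. Carried over unchanged, this pair's difference would be off by 0.2 kcal/mol, within the 0.9 kcal/mol allowed; the methylsulfonyl member stays the lower member, at B3LYP-D3(BJ)/def2-SVP and at B3LYP-D3(BJ)/def2-TZVP.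

How often such an estimate holds was counted on some computed cases of the class; for further cases it may hold less often.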